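The forecaster thought of a famously reluctant dipole the moment it saw the two structures. The step as drawn: `[N-:4]=[N+:3]=[O:8].Fc1cc(F)cc([C:1]#[CH:9])c1>>Fc1cc(F)cc(-[c:1]2[n:4][n:3][o:8][cH:9]2)c1`. As drawn, from left to right, this step is a 1,3-dipolar cycloaddition of nitrous oxide to an alkyne. Partner A is `[N-:4]=[N+:3]=[O:8]`, which bears N3, N4 and O8, and partner B is `[CH:9]#[C:1]c1cc(F)cc(F)c1`, which bears C1 and C9.

Reading the drawing atom by atom. In partner A the chain runs N4, N3, O8, with N3 in the middle, a formal minus on N4 and a formal plus on N3. In partner B the alkyne hangs on a benzene ring through C1, and C9 is the free end that carries the hydrogen. The two fluorine atoms stand meta to the alkyne. Two bonds form, O8-C9 and N4-C1, and they close a five-membered ring of C1, N4, N3, O8 and C9. The benzene ring stays on C1 in the product, and C9 keeps its hydrogen.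

Next, the reasoning behind the blind numbers, written out for later. The forecaster reasoned that partner A would have to bend substantially from its linear shape. It reasoned that the nitrogen-nitrogen and nitrogen-oxygen multiple bonds would lose much of their character, and it expected the cost of bringing two molecules together to come on top. The forecaster inferred one figure for the free-energy barrier from those costs.

The two new bonds got their own argument. The forecaster assumed, probably mistakenly, that N4 was the nucleophilic end of partner A, a role that in nitrous oxide is usually given to the oxygen. It assumed that C1 could best tolerate positive or radical character because it sat on the ring. On that view of partner A, the forecaster expected O8 to trail at C9 as the electrophilic and weakly bonding end of the dipole, though the electrophilic end is probably N4. On the same premise, it thought that the two fluorine atoms would slightly damp the nucleophilicity of the alkyne toward oxygen, and it expected this to stretch O8-C9 a little further. The forecaster concluded that N4-C1 should be the shorter bond at the transition state and that O8-C9 should be the longer one, with a distance guessed for each.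

Then the look of the saddle point. The forecaster pictured both bonds partly formed and the dipole substantially bent. It reasoned that the cost of the climb and a modestly stabilized product would put the transition state roughly midway along the path, and it judged that transition state central.

Now for the calculation: here the level is ωB97M-V/def2-TZVP//B3LYP-D3(BJ)/def2-SVP in the gas phase, energies are told in free energy (low modes after Grimme, 1 M) and a barrier is measured from the separated molecules, save where something else is named. How high is the climb? The electronic picture comes first, with a barrier of 24.6 kcal/mol in electronic energy above the separated molecules at B3LYP-D3(BJ)/def2-SVP in the gas phase. Moving to free energy, on the geometries optimised at B3LYP-D3(BJ)/def2-SVP, the saddle point's and those of the minima on both sides, the barrier in free energy (low modes after Grimme, 1 M) above the separated molecules in the gas phase comes to 33.8 kcal/mol at B3LYP-D3(BJ)/def2-SVP, 36.5 kcal/mol at B3LYP/6-31G(d), 39.7 kcal/mol at M06-2X/6-311+G(d,p), 42.3 kcal/mol at ωB97X-D/def2-TZVP and 39.2 kcal/mol at ωB97M-V/def2-TZVP. The blind forecast of 35.0 kcal/mol for the barrier in free energy (low modes after Grimme, 1 M) above the separated molecules at ωB97M-V/def2-TZVP//B3LYP-D3(BJ)/def2-SVP in the gas phase lies 4.2 kcal/mol under the calculated value.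

Across the whole step, the two sides differ by a reaction energy that comes to -32.2 kcal/mol in free energy (low modes after Grimme, 1 M) between the separate, relaxed molecules of the two sides at ωB97M-V/def2-TZVP//B3LYP-D3(BJ)/def2-SVP in the gas phase.

Now a check on the medium, acetonitrile to begin with: at B3LYP-D3(BJ)/def2-SVP, in electronic energy, a conductor-like polarizable continuum model of acetonitrile in place of the gas phase raises the barrier, counted from the separated molecules, by 1.9 kcal/mol. Then the second acetonitrile model: at B3LYP-D3(BJ)/def2-SVP, in electronic energy, the SMD (solvation model based on density) continuum model of acetonitrile in place of the gas phase moves the barrier, counted from the separated molecules, by 0.7 kcal/mol: the two values count as about the same. Toluene gets the same two checks: at B3LYP-D3(BJ)/def2-SVP, in electronic energy, a conductor-like polarizable continuum model of toluene in place of the gas phase raises the barrier, counted from the separated molecules, by 1.1 kcal/mol. And the other one: at B3LYP-D3(BJ)/def2-SVP, in electronic energy, the SMD (solvation model based on density) continuum model of toluene in place of the gas phase moves the barrier, counted from the separated molecules, by 0.1 kcal/mol: the two values count as about the same.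

Where does the cost sit at the saddle point? Pull the two molecules apart, each frozen in its saddle-point shape, and compare. The electronic distortion energy of partner B at B3LYP-D3(BJ)/def2-SVP in the gas phase, 11.2 kcal/mol, is smaller than that of partner A, 29.0 kcal/mol. Against that stands an electronic interaction energy of -15.7 kcal/mol between the two distorted partners at the transition state at B3LYP-D3(BJ)/def2-SVP in the gas phase.

On to the geometry of the saddle point, one new bond at a time. Take the bond from N4 to the ring-bearing carbon: the optimised structure has N4-C1 at 2.08 Å at the transition state. The forecast of 2.15 Å for N4-C1 is 0.07 Å longer than the calculated value and counts as a hit. At the free end of the alkyne, the same structure has O8-C9 at 2.10 Å. The forecast of 2.35 Å for O8-C9 is 0.25 Å longer than the calculated value. For scale, the product side has O8-C9 at 1.33 Å at the product end of the path and N4-C1 at 1.38 Å.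

Last question: how far have the bonds come at the saddle point? Charges are IAO charges and bond orders are Wiberg bond orders in the IAO basis, at B3LYP-D3(BJ)/def2-SVP. The two new bonds show an O8-C9 bond order of 0.30 at the transition state and an N4-C1 bond order of 0.35. Among the bonds already present, the same point has an O8-N3 bond order of 1.43, an N3-N4 bond order of 2.14 and a C9-C1 bond order of 2.42. The calculation also assigns a synchronicity of 0.92 at the transition state. N4-C1 and O8-C9 are about equally far along at the transition state, and along the path the bonds change in one stage. Bond by bond, O8-C9 has made 25% of its change in bond order at the transition state, and N4-C1 has made 29% of its change in bond order. The two forming bonds have made 27% of their change in bond order on average. The blind forecast that the transition state would be central does not hold: the saddle point is early.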